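Let's read the drawing together, atom by atom: `C[N+:7](=[CH2:2])[C-:3](C#N)[C:1](C1OCCO1)=[O:6]>>C[N:7]1[CH2:2][O:6][C:1](C2OCCO2)=[C:3]1C#N`. On the left, N7 carries a formal positive charge, a methyl group, a double bond to the methylene carbon C2 and a single bond to C3. C3 carries the formal negative charge and the cyano group, and it is bonded to C1. C1 is a carbonyl carbon, with O6 as its oxygen. Its other substituent is a ring. That ring has five atoms, two of them oxygen.

As drawn, from left to right, this step is a ring closure of an acyl azomethine ylide to a 4-oxazoline.

Which bond is new? C2-O6 forms, and that closes a ring. Walk round the product and you meet a new ring of five atoms. What else changes in the drawing? C3-C1 rises to a double bond, while N7-C2 drops to a single bond and C1-O6 drops to a single bond. The formal charges are gone on the right.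

So what is open? How high is the climb, and from where do you count it? Does the number depend on the level of theory? Does a surrounding solvent change it? And where does the step end?

We need a convention for the count: unless something else is named, an energy here is an electronic energy at ωB97M-V/def2-TZVP on geometries from B3LYP-D3(BJ)/def2-SVP in the gas phase, and a barrier is counted from the reactant at its lowest located minimum. The calculation gives this step a barrier in electronic energy above the reactant at its lowest located minimum at ωB97M-V/def2-TZVP//B3LYP-D3(BJ)/def2-SVP in the gas phase that comes to 8.1 kcal/mol.

Is that the only place to start counting? You have a second zero available, the minimum that the path itself leaves from. For this step the computed path has a barrier in electronic energy above the minimum at the reactant end of the path at ωB97M-V/def2-TZVP//B3LYP-D3(BJ)/def2-SVP in the gas phase that comes to 8.1 kcal/mol.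

Now keep the structures and change the method. What does each level give? On the geometries optimised at B3LYP-D3(BJ)/def2-SVP, the saddle point's and those of the minima on both sides, the barrier in electronic energy above the reactant at its lowest located minimum in the gas phase comes to 10.3 kcal/mol at B3LYP-D3(BJ)/def2-SVP, 10.8 kcal/mol at M06-2X/def2-TZVP, 8.2 kcal/mol at PBE0-D3(BJ)/def2-TZVP, 8.6 kcal/mol at ωB97X-D/6-311+G(d,p) and 8.1 kcal/mol at ωB97M-V/def2-TZVP.

Next, compare the levels one at a time with the level that made the geometries. Going from B3LYP-D3(BJ)/def2-SVP to M06-2X/def2-TZVP//B3LYP-D3(BJ)/def2-SVP, in electronic energy in the gas phase, moves the barrier, counted from the reactant at its lowest located minimum, by 0.5 kcal/mol, which counts as about the same. The second comparison runs the same way: going from B3LYP-D3(BJ)/def2-SVP to PBE0-D3(BJ)/def2-TZVP//B3LYP-D3(BJ)/def2-SVP, in electronic energy in the gas phase, lowers the barrier, counted from the reactant at its lowest located minimum, by 2.1 kcal/mol. And the third: going from B3LYP-D3(BJ)/def2-SVP to ωB97X-D/6-311+G(d,p)//B3LYP-D3(BJ)/def2-SVP, in electronic energy in the gas phase, lowers the barrier, counted from the reactant at its lowest located minimum, by 1.7 kcal/mol.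

What happens when you wrap the molecule in a continuum? For the first solvent, going from the gas phase to a conductor-like polarizable continuum model of acetonitrile at B3LYP-D3(BJ)/def2-SVP, in electronic energy, moves the barrier, counted from the reactant at its lowest located minimum, by 0.8 kcal/mol, which counts as about the same, and going from the gas phase to the SMD (solvation model based on density) continuum model of acetonitrile at B3LYP-D3(BJ)/def2-SVP, in electronic energy, moves the barrier, counted from the reactant at its lowest located minimum, by 0.4 kcal/mol, which counts as about the same. For the second solvent, going from the gas phase to a conductor-like polarizable continuum model of toluene at B3LYP-D3(BJ)/def2-SVP, in electronic energy, moves the barrier, counted from the reactant at its lowest located minimum, by 0.3 kcal/mol, which counts as about the same, and going from the gas phase to the SMD (solvation model based on density) continuum model of toluene at B3LYP-D3(BJ)/def2-SVP, in electronic energy, moves the barrier, counted from the reactant at its lowest located minimum, by 0.1 kcal/mol, which counts as about the same.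

Where does the step lead?

The step has a reaction energy in electronic energy between the minima at the two ends of the path at B3LYP-D3(BJ)/def2-SVP in the gas phase that comes to -1.8 kcal/mol.

The ring closure shows a reaction energy in electronic energy between the minima at the two ends of the path at ωB97M-V/def2-TZVP//B3LYP-D3(BJ)/def2-SVP in the gas phase that comes to -8.5 kcal/mol.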